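`FC(F)(F)[C:7]#[C:3][CH2:6][S:1][CH:8]=[CH2:9]`

Note to self: this one is a sulfide with a triple bond. Read the groups off the drawing. S1 sits between two carbons: C6, a methylene, and C8, the inner carbon of a vinyl group whose methylene end is C9. C6 is also joined to C3, one end of the triple bond. The far end of that triple bond is C7, and C7 carries the trifluoromethyl group. So C9 and C7 are the two ends of a chain of six atoms: C9, C8, S1, C6, C3, C7.

The reaction as drawn is `FC(F)(F)[C:7]#[C:3][CH2:6][S:1][CH:8]=[CH2:9]>>FC(F)(F)[C:7]([CH2:9][CH:8]=[S:1])=[C:3]=[CH2:6]`.

The step drawn here, read from left to right, is a propargyl Claisen-type [3,3]-sigmatropic rearrangement to an allene.

In the drawing C9-C7 forms and S1-C6 breaks. C8-S1 rises to a double bond and C9-C8 drops to a single bond. C6-C3 rises to a double bond as well, and C3-C7 drops from triple to double, which gives the allene across C6, C3 and C7. At the transition state the reacting atoms form a ring of six atoms.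

The forecaster reasoned that a pericyclic shift through one cyclic transition state would have no intermediate and would run in one stage. It expected the barrier of an ordinary aliphatic sigmatropic shift, eased somewhat by a weak sulfur-carbon bond and by the trifluoromethyl group at the alkyne. The forecaster expected S1-C6 to change before C9-C7, since sulfur should make only a weak bond to C6. The forecaster judged that the thioaldehyde end of the product should keep the reaction only moderately exothermic, and that the transition state should then sit near the middle of the path.

Now the calculation. The level is B3LYP-D3(BJ)/def2-SVP in the gas phase, the energies are given in electronic energy and a barrier is counted from the minimum at the reactant end of the path, unless something else is named. By bond order is meant the Wiberg bond order in the IAO basis.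

Look at C9-C7 and S1-C6 along the path: at 3% of the stretch of the path in which the bonds change, the electronic energy at B3LYP-D3(BJ)/def2-SVP in the gas phase is 7.3 kcal/mol above the minimum at the reactant end of the path, with C9-C7 at 2.77 Å (bond order 0.03), S1-C6 at 1.91 Å (0.88).

Where does the transition state lie? The transition state comes at 45% of the stretch of the path in which the bonds change. As for its placing, the blind forecast that the transition state would be central holds: early or late is judged here by the bond orders: on average the two forming and breaking bonds have come 41% of their way at the transition state (early under 40%, late over 60%), which makes it central; the place on the way, in per cent of the stretch, is a second measure.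

How high is that saddle? Here the calculation has a barrier of 24.4 kcal/mol in electronic energy above the minimum at the reactant end of the path at ωB97M-V/def2-TZVP//B3LYP-D3(BJ)/def2-SVP in the gas phase. Next to that stands a barrier of 18.6 kcal/mol in electronic energy above the minimum at the reactant end of the path at B3LYP-D3(BJ)/def2-SVP in the gas phase. The blind forecast of 28.0 kcal/mol for the barrier in electronic energy above the minimum at the reactant end of the path at B3LYP-D3(BJ)/def2-SVP in the gas phase lies 9.4 kcal/mol over the calculated value.

Do S1-C6 and C9-C7 change one after the other? S1-C6 is half changed at 50% of the stretch of the path in which the bonds change, and C9-C7 is half changed at 51% of that stretch. Turning to the sequence, the blind forecast that S1-C6 would change before C9-C7 along the path stays open: the calculation does not settle it.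

Back to C9-C7 and S1-C6: at 50% of the stretch of the path in which the bonds change, the electronic energy at B3LYP-D3(BJ)/def2-SVP in the gas phase is 18.1 kcal/mol above the minimum at the reactant end of the path, with C9-C7 at 2.02 Å (bond order 0.48), S1-C6 at 2.26 Å (0.47). The path goes on beyond the point at 50% of that stretch: the energy there is still 31.5 kcal/mol above the minimum at the product end of the path. The calculation gives a reaction energy that comes to -13.4 kcal/mol in electronic energy between the minima at the two ends of the path at B3LYP-D3(BJ)/def2-SVP in the gas phase.

How many stages does the path have? The blind forecast that the path would run in one stage holds: the path has a single stage.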